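Let us start with what is drawn on the board. In the chloro member, `FC(F)(F)[C:7]#[N+:4][O-:2].C[C:6](C)=[CH:1]Cl>>C[C:6]1(C)[C:7](C(F)(F)F)=[N:4][O:2][C@@H:1]1Cl`, the molecule `FC(F)(F)[C:7]#[N+:4][O-:2]` carries a trifluoromethyl group on C7, with C7 joined to N4 and N4 joined to O2. Its partner, `C[C:6](C)=[CH:1]Cl`, has two methyl groups on C6 and a chlorine on C1. The methoxycarbonyl member, `FC(F)(F)[C:7]#[N+:4][O-:2].COC(=O)[CH:1]=[C:6](C)C>>COC(=O)[C@H:1]1[O:2][N:4]=[C:7](C(F)(F)F)[C:6]1(C)C`, puts an ester group on C1 in place of that chlorine, as we see in `COC(=O)[CH:1]=[C:6](C)C`.

In both members C7-C6 forms and O2-C1 forms, C7-N4 drops from a triple to a double bond, and C6-C1 drops to a single bond. The new ring has five atoms: C7, N4, O2, C1 and C6. The group we have changed sits directly on C1, an atom that gains a bond to O2. C6, which gains its bond to C7, stands next to C1.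

That leaves us some questions. Does the change on C1 show up in the barrier? Does it touch O2-C1 alone, or C7-C6 as well? Where does each member end?

We need energies now. The setting, unless another is named: electronic energy, ωB97M-V/def2-TZVP//B3LYP-D3(BJ)/def2-SVP, the gas phase, with a barrier measured from the separated molecules. In the calculation, going from the methoxycarbonyl member to the chloro member raises the barrier in electronic energy above the separated molecules at ωB97M-V/def2-TZVP//B3LYP-D3(BJ)/def2-SVP in the gas phase by 1.2 kcal/mol, from 14.4 kcal/mol to 15.6 kcal/mol.

Next we turn to the two saddle points, and we want to see how each bond stands there. By bond order is meant the Wiberg bond order in the IAO basis, at B3LYP-D3(BJ)/def2-SVP. The optimised chloro structure has lengths of 2.19 Å for C7-C6 and 2.43 Å for O2-C1 at the transition state of the chloro member. The methoxycarbonyl structure has lengths of 2.18 Å for C7-C6 and 2.38 Å for O2-C1 at the transition state of the methoxycarbonyl member.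

The changed group sits on C1, and the bond to ask about now is O2-C1. Here, O2-C1 at the transition state of the chloro member, 2.43 Å, is longer than that bond at the transition state of the methoxycarbonyl member, 2.38 Å. And what of C7-C6, the bond at the neighbouring carbon, and the way the two new bonds share the work? For these, the two members are about the same in the C7-C6 distance, the mean share of their change in bond order that the two forming bonds have made and the synchronicity, all at the transition state. As for the place on the path, the transition state is early in both members.

Now we go to the end of the step, the rings `CC1(C)C(C(F)(F)F)=NO[C@@H]1Cl` and `COC(=O)[C@H]1ON=C(C(F)(F)F)C1(C)C`. For these two, the reaction energy in electronic energy between the separate, relaxed molecules of the two sides at ωB97M-V/def2-TZVP//B3LYP-D3(BJ)/def2-SVP in the gas phase for the methoxycarbonyl member, -50.6 kcal/mol, is higher than that for the chloro member, -55.5 kcal/mol.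

We take one more look at the barriers, this time with the functional and basis set of the geometries: the barrier in electronic energy above the separated molecules at B3LYP-D3(BJ)/def2-SVP in the gas phase for the methoxycarbonyl member, 8.9 kcal/mol, and that for the chloro member, 9.8 kcal/mol, are about the same.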